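`N#Cc1ccc([C@H:2]([CH3:9])[O:3][CH:6]=[O:8])cc1`

C2 carries the oxygen O3 of a formate ester, the methyl carbon C9 and a benzene ring with a cyano group in the para position. O3 is joined to C6, which bears the doubly bonded O8 and one hydrogen, and H9 is one of the hydrogens on C9. The step as drawn is `N#Cc1ccc([C@H:2]([CH3:9])[O:3][CH:6]=[O:8])cc1>>N#Cc1ccc([CH:2]=[CH2:9])cc1.[O:3]=[CH:6][OH:8]`.

The step drawn here, read from left to right, is an ester pyrolysis (syn elimination of an acid from a carboxylic or carbonic ester).

As drawn, H9-O8 forms, H9-C9 breaks and C2-O3 breaks, and the reacting atoms C2, O3, C6, O8, H9 and C9 make up a ring of six atoms at the transition state. In the drawn products C9-C2 rises to a double bond, O3-C6 rises to a double bond and C6-O8 drops to a single bond. By bond order is meant the Wiberg bond order in the IAO basis, by charge the IAO charge.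

From these structures one would expect no intermediate and a single transition state in one continuous stage. The forecaster reasoned that the benzylic carbon C2 would stabilize positive character as O3 departs. It reasoned that the cyano group would weaken this stabilization somewhat. The hydrogen would move decisively only once C2-O3 had lengthened enough to build alkene character at C2-C9. The forecaster concluded that C2-O3 cleavage would lead and that H9-C9 cleavage would follow, with H9-O8 formation coupled to the latter. A secondary benzylic carbon should lower the barrier relative to a primary alkyl formate. The cyano group should raise it slightly again. The forecaster pictured a transition state roughly midway, with C2-O3 well broken but the hydrogen still mostly on C9.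

Now the path itself, from the reactant end. Barriers are counted from the minimum at the reactant end of the path; unless something else is named they are given in electronic energy, in the gas phase, at B3LYP-D3(BJ)/def2-SVP. How many stages does the path have? The blind forecast that the path would run in one stage holds: the path runs in one stage. The bonds to look at on the climb are H9-O8, H9-C9 and C2-O3: 26% into the stretch of the path in which the bonds change, the electronic energy at B3LYP-D3(BJ)/def2-SVP in the gas phase stands at 27.3 kcal/mol above the minimum at the reactant end of the path; H9-O8 is 1.81 Å long (bond order 0.05), H9-C9 is 1.10 Å long (0.87), C2-O3 is 1.85 Å long (0.66).

Where does the transition state lie? The transition state lies at 64% of the stretch of the path in which the bonds change. The blind forecast that the transition state would be central holds: judged by how far the bond changes have come at the transition state, 51% on average (under 40% early, over 60% late), the transition state is central; the per cent of the stretch says where it lies on the way, which is another measure.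

How high is the climb? The calculation gives a 47.9 kcal/mol barrier in electronic energy above the minimum at the reactant end of the path at ωB97M-V/def2-TZVP//B3LYP-D3(BJ)/def2-SVP in the gas phase. Beside it stands a 42.0 kcal/mol barrier in electronic energy above the minimum at the reactant end of the path at B3LYP-D3(BJ)/def2-SVP in the gas phase. The blind forecast of 43.0 kcal/mol for the barrier in electronic energy above the minimum at the reactant end of the path at B3LYP-D3(BJ)/def2-SVP in the gas phase came out 1.0 kcal/mol too high, which counts as a hit.

Do the bonds change together or one after the other? C2-O3 reaches half of its change at 53% of the stretch of the path in which the bonds change, H9-C9 reaches half of its change at 66% of that stretch, and H9-O8 reaches half of its change at 68% of that stretch. At the transition state, C2-O3 is further along than H9-O8, and C2-O3 is further along than H9-C9 at the transition state. The blind forecast that C2-O3 would change before H9-C9 along the path has the numbers leaning in its favour: they put C2-O3 ahead, though not by enough on every measure for a firm call.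

Further on, the atom to look at is H9: 94% into the stretch of the path in which the bonds change, the electronic energy at B3LYP-D3(BJ)/def2-SVP in the gas phase stands at 23.1 kcal/mol above the minimum at the reactant end of the path; H9-O8 is 0.99 Å long (bond order 0.74), H9-C9 is 1.76 Å long (0.09), C2-O3 is 2.30 Å long (0.04). At 94% of that stretch the path is not yet at its end: the energy there lies 14.4 kcal/mol above the minimum at the product end of the path. The step has a reaction energy of 8.7 kcal/mol in electronic energy between the minima at the two ends of the path at B3LYP-D3(BJ)/def2-SVP in the gas phase.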